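`CS[C:2]1=[C:10](C)[C@H:8]2[O:5][C:9](=O)[C@:4]1(C(F)(F)F)[CH:3]=[CH:6]2`

Two bonds have to be broken, C4-C9 and C8-O5, and none has to be made between atoms not yet joined: `CS[C:2]1=[C:10](C)[C@H:8]2[O:5][C:9](=O)[C@:4]1(C(F)(F)F)[CH:3]=[CH:6]2>>O=[C:9]=[O:5].CS[c:2]1[c:4](C(F)(F)F)[cH:3][cH:6][cH:8][c:10]1C`. As drawn, from left to right, this step is a retro-Diels-Alder loss of carbon dioxide from the bicyclic adduct of a 2-pyrone and an alkyne. The reactant `CS[C:2]1=[C:10](C)[C@@H:8]2[CH:6]=[CH:3][C@@:4]1(C(F)(F)F)[C:9](=O)[O:5]2` is a bicycle with two bridgehead carbons, C4 and C8, linked by three bridges of two atoms each: the double bond C2-C10, the double bond C3-C6, and the lactone unit C9-O5, in which C9 also carries a carbonyl oxygen. Bridgehead C4 bears the trifluoromethyl group and is bonded to C2, C3 and C9. Bridgehead C8 bears a hydrogen and is bonded to C10, C6 and O5. On the alkene bridges, C2 carries a methylthio group, C10 a methyl group, and C3 and C6 one hydrogen each. Both bonds that break run from a bridgehead into the lactone bridge: C4-C9 to the carbonyl carbon, and C8-O5 to the ring oxygen. That bridge leaves as carbon dioxide, `O=[C:9]=[O:5]`, in which O5-C9 rises to a double bond and C9 now bears two oxygens. The six carbons C2, C4, C3, C6, C8 and C10 now form the new benzene ring of `CS[c:2]1[c:10](C)[cH:8][cH:6][cH:3][c:4]1C(F)(F)F`, where the methylthio-bearing C2 stands between C4 and C10. Both barriers are electronic energies in the gas phase, counted from the reactant at its lowest located minimum, on geometries from B3LYP-D3(BJ)/def2-SVP. -1.5 kcal/mol: by so much this step's barrier moves from B3LYP-D3(BJ)/def2-SVP, 16.2 kcal/mol, to B3LYP-D3(BJ)/def2-TZVP, 14.7 kcal/mol. That move has a median of -1.6 kcal/mol in its class (357 steps computed alike) and runs from -2.0 kcal/mol to -1.3 kcal/mol in eight of ten: this step lies inside that span. What to allow for on a next step of this class computed alike: 0.4 kcal/mol around the barrier at B3LYP-D3(BJ)/def2-SVP with the class's median added, as in eight of ten or more of these steps. With nothing added this step's barriers at B3LYP-D3(BJ)/def2-SVP and at B3LYP-D3(BJ)/def2-TZVP lie 1.5 kcal/mol apart; with the median added the sum reads 14.6 kcal/mol and misses by 0.1 kcal/mol: within the allowance. This step belongs to the 357 steps counted.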